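Notes to self, starting at the reactant end, where the two partners are still separate molecules and every bond is as drawn. One partner is `[CH:8]#[N+:3][CH2-:2]`: three heavy atoms in a row, C8 bonded to N3, N3 bonded to C2, with the formal positive charge on N3 and the formal negative charge on the methylene carbon C2. The other is `CC[C:5](C(=O)OC)=[CH2:9]`: an alkene whose carbon C5 carries both an ethyl group and a methyl ester group, while C9 is a plain methylene end. The product is `CC[C@@:5]1(C(=O)OC)[CH2:2][N:3]=[CH:8][CH2:9]1`, a five-membered ring.

Reading the ring off the drawing: C5 is joined to C2, C2 to N3, N3 to C8, C8 to C9, and C9 back to C5. Two of those links are absent in the reactants. C8-C9 forms and C2-C5 forms. The alkene bond C9-C5 drops to a single bond, and the C8-N3 triple bond drops to a double bond. C5 ends up bearing four carbon neighbours and is a stereocentre in the product. In the transition state, the ester carbonyl group is s-cis to the reacting C9-C5 double bond.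

Questions I want answered as I walk along the path. Where do the atoms of the two new bonds stand at the start of the stretch in which bonds change? Where on that stretch does the transition state lie, and how high is it? At what point does each new bond reach the midpoint of its change? Is there one stage or are there several?

Two conventions to fix, then the walk. For the bonding numbers, by bond order is meant the Wiberg bond order in the IAO basis, by charge the IAO charge. For the energies, what follows is electronic energy at B3LYP-D3(BJ)/def2-SVP in the gas phase wherever nothing else is named, with each barrier counted from the complex of the two partners.

Start of the stretch: look at the two carbon-carbon gaps across which the ring has to close. In the calculation, 1% into the stretch of the path in which the bonds change, the electronic energy at B3LYP-D3(BJ)/def2-SVP in the gas phase stands at 1.8 kcal/mol above the complex of the two partners; C8-C9 is 2.67 Å long (bond order 0.10), C2-C5 is 2.92 Å long (0.04).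

Next thing to locate is the top of the profile. Along this coordinate, the transition state comes at 27% of the stretch of the path in which the bonds change. On its character, judged by how far the bond changes have come, the transition state is early. The height of the saddle point comes out as a barrier of 4.2 kcal/mol in electronic energy above the complex of the two partners at B3LYP-D3(BJ)/def2-SVP in the gas phase. Redoing the energy on the same geometry yields a barrier of 5.9 kcal/mol in electronic energy above the complex of the two partners at ωB97M-V/def2-TZVP//B3LYP-D3(BJ)/def2-SVP in the gas phase.

Now the midpoints of the two new bonds, each taken by itself. For the bond at the unsubstituted alkene carbon, C8-C9 reaches half of its change at 42% of the stretch of the path in which the bonds change. For the bond at the carbon bearing the ethyl and ester groups, C2-C5 reaches half of its change at 57% of that stretch. As for the overall form of the profile, the path runs in one stage.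

Last stop, on the product side of the saddle point: look again at the same two gaps and at the energy there. The computed path shows that 76% into the stretch of the path in which the bonds change, the electronic energy at B3LYP-D3(BJ)/def2-SVP in the gas phase stands at 31.5 kcal/mol below the complex of the two partners; C8-C9 is 1.60 Å long (bond order 0.95), C2-C5 is 2.18 Å long (0.65).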